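What the forecaster had in front of it in this case was limited to the structures, the bonds that change, the level and the medium; every number of the calculation stayed hidden from it. The reaction as drawn is `O=[N+]([O-])c1cccc([C:9](=[O:6])[CH2:3][B:7]2OCCCO2)c1>>O=[N+]([O-])c1cccc([C:9]([O:6][B:7]2OCCCO2)=[CH2:3])c1`. The step drawn here, read from left to right, is a 1,3-shift of boron from carbon to oxygen in an alpha-boryl ketone.

On the left-hand side stands a ketone whose carbonyl carbon C9 bears O6 and an aryl ring, and that ring carries a nitro group in the meta position. C3 is a methylene group between C9 and B7, and B7 belongs to a six-membered ring with two oxygens and three carbons. The same ring stands on the right-hand side, where B7 is attached to O6 and C3 has become a methylene end doubly bonded to C9. B7-O6 forms and B7-C3 breaks in this step. C3-C9 rises to a double bond, and C9-O6 drops to a single bond.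

From these structures the forecaster reasoned that the empty p orbital on boron was the key to the step. It reasoned that a lone pair of the carbonyl oxygen could donate into that orbital while boron was still attached to C3. One would then expect a cyclic four-center transition state, with boron bound to both C3 and O6 at once. The forecaster argued that the two ring oxygens would temper the electrophilicity of boron and raise the barrier that way. The nitro group should slightly disfavor the attack of the oxygen from its meta position. The forecaster argued that a stronger boron-oxygen bond and a new alkene conjugated with the aryl ring would give the step its driving force. It concluded that a compact cyclic geometry set against an exothermic outcome would put the transition state at the centre of the path. The forecaster guessed a figure for the barrier and a length for each of B7-O6 and B7-C3 at the transition state. It expected both bonds to stand about midway between made and broken.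

The calculation takes up these questions one at a time. In what comes, energies are given in electronic energy at ωB97M-V/def2-TZVP//B3LYP-D3(BJ)/def2-SVP in the gas phase and a barrier is counted from the minimum at the reactant end of the path, unless something else is named. For the surrounding medium, the barrier, counted from the reactant at its lowest located minimum, moves by 0.0 kcal/mol on the way from the gas phase into the SMD (solvation model based on density) continuum model of acetonitrile, at B3LYP-D3(BJ)/def2-SVP, in electronic energy: the two values count as about the same. With a second medium, the barrier, counted from the reactant at its lowest located minimum, moves by 0.2 kcal/mol on the way from the gas phase into the SMD (solvation model based on density) continuum model of toluene, at B3LYP-D3(BJ)/def2-SVP, in electronic energy: the two values count as about the same. For the height of the barrier, level after level on the same structures (the saddle point and the minima on both sides, from B3LYP-D3(BJ)/def2-SVP), the barrier in electronic energy above the minimum at the reactant end of the path in the gas phase reads 27.7 kcal/mol at B3LYP-D3(BJ)/def2-SVP, 27.9 kcal/mol at B3LYP/6-31G(d), 25.1 kcal/mol at PBE0-D3(BJ)/def2-SVP, 28.0 kcal/mol at ωB97X-D/def2-TZVP and 26.2 kcal/mol at ωB97M-V/def2-TZVP. The blind forecast of 19.0 kcal/mol for the barrier in electronic energy above the minimum at the reactant end of the path at ωB97M-V/def2-TZVP//B3LYP-D3(BJ)/def2-SVP in the gas phase proved 7.2 kcal/mol too low.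

Now the geometry, beginning with the bond to carbon. The optimised path has B7-C3 measuring 1.58 Å at the reactant end of the path and B7-C3 measuring 1.81 Å at the transition state. The forecast of 1.95 Å for B7-C3 proved 0.14 Å too long, which counts as a hit. The bond to oxygen comes next, with B7-O6 measuring 1.37 Å at the product end of the path and B7-O6 measuring 1.59 Å at the transition state. The forecast of 1.85 Å for B7-O6 proved 0.26 Å too long.

What remains is the electronic look of the saddle point, and charges are IAO charges and bond orders are Wiberg bond orders in the IAO basis, at B3LYP-D3(BJ)/def2-SVP. Boron, the atom that moves, appears as B7 with a charge of 0.49 e at the reactant end of the path and B7 with a charge of 0.54 e at the transition state. The carbon it leaves appears as C3 with a charge of -0.45 e at the reactant end of the path and C3 with a charge of -0.49 e at the transition state. The oxygen it reaches appears as O6 with a charge of -0.41 e at the reactant end of the path and O6 with a charge of -0.35 e at the transition state. The two bonds to boron stand at a B7-O6 bond order of 0.62 and a B7-C3 bond order of 0.60. The carbon frame beside them shows a C3-C9 bond order of 1.21 and a C9-O6 bond order of 1.40. On the scale of the whole path, B7-O6 has covered 59% of the way to its product bond order. In the same way, B7-C3 has covered 36% of the way to its product bond order. At the transition state, B7-O6 is further along than B7-C3. The two forming and breaking bonds have made 47% of their change in bond order on average at the transition state. The blind forecast that the transition state would be central holds: this is a central transition state.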